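In `CN1[CH2:3][C:9](c2ccc(Cl)cc2)=[C:7](C)[CH2:6]1>>Cn1[cH:3][c:9](-c2ccc(Cl)cc2)[c:7](C)[cH:6]1.[H][H]`, a nitrogen bearing a methyl group stands in a five-membered ring between two methylene carbons, C3 and C6. C3 is bonded to C9, which bears a para-chlorophenyl group; C6 is bonded to C7, which bears a methyl group. C9 and C7 are joined by the one ring double bond of the reactant `CC1=C(c2ccc(Cl)cc2)CN(C)C1`.

As drawn, from left to right, this step is a loss of dihydrogen from a five-membered ring (a 1,4-elimination across the ring).

Which hydrogens leave? Each methylene carbon gives up one: H3 from C3 and H6 from C6. The two bonds that break are H3-C3 and C6-H6. The one bond that forms is H3-H6, which joins these two hydrogens into a molecule of dihydrogen. The other hydrogen on C3 and the other on C6 stay in place.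

What happens to the carbon framework of the ring? No ring bond breaks, and the ring keeps all five of its atoms. C3-C9 rises to a double bond, C7-C6 rises to a double bond, and C9-C7 drops to a single bond.

What stays as it was? The nitrogen keeps its bonds to the methyl group, to C3 and to C6. The para-chlorophenyl group stays on C9, and the methyl group stays on C7.

What stands at the end? The products are `C[c:7]1[cH:6]n(C)[cH:3][c:9]1-c1ccc(Cl)cc1`, a pyrrole ring in which C3 and C6 each bear a single hydrogen, and dihydrogen, `[H][H]`.

The geometries come from B3LYP-D3(BJ)/def2-SVP; the barriers, electronic energies in the gas phase, count from the reactant at its lowest located minimum. This step's barrier is 47.2 kcal/mol at B3LYP/def2-SVP and 45.7 kcal/mol at B3LYP-D3(BJ)/def2-SVP: it moves by -1.5 kcal/mol. In its class, 159 steps computed alike, the same change comes to -1.5 kcal/mol in the median and to between -2.1 kcal/mol and -0.9 kcal/mol in eight of ten: this step lies inside that span. For a next step of this class computed alike: add the class's median to the barrier at B3LYP/def2-SVP and allow for 0.6 kcal/mol: in eight of ten or more of these steps the sum lay that near the barrier at B3LYP-D3(BJ)/def2-SVP. For this step the sum is 45.7 kcal/mol and the barrier at B3LYP-D3(BJ)/def2-SVP 45.7 kcal/mol: 0.0 kcal/mol apart, within the allowance; without the median added the miss is 1.5 kcal/mol; this step is itself among the 159 steps counted.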